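We have two molecules on the board, so let us begin with what sits on the atoms that react: `O=[N+]([O-])/[CH:8]=[CH:5]/[CH:9]=[CH2:1].CCC(=O)/[CH:2]=[CH:3]/C>>CCC(=O)[C@H:2]1[CH2:1][CH:9]=[CH:5][C@H:8]([N+](=O)[O-])[C@@H:3]1C`. C8 carries the nitro group, and C1 is the methylene end of the same chain, reached from C8 through C5 and C9. In the other molecule, C2 carries the propanoyl group and C3 carries a methyl group. Two new bonds form, C1-C2 and C8-C3, so a ring of six atoms closes. C9-C5 rises to a double bond, while C1-C9, C5-C8 and C2-C3 each drop to a single bond. The step drawn here, read from left to right, is a Diels-Alder reaction. The saddle point we are looking at is the exo one, with the carbonyl group on C2 s-cis.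

Now, how high is the barrier of this one saddle point? Which kind of energy are we quoting, and from which starting point are we counting? We fix a convention before we write anything down: what follows is electronic energy at ωB97M-V/def2-TZVP on geometries from B3LYP-D3(BJ)/def2-SVP in the gas phase, with each barrier counted from the separated molecules, wherever nothing else is named. On that footing, the saddle point carries a barrier of 16.4 kcal/mol in electronic energy above the separated molecules at ωB97M-V/def2-TZVP//B3LYP-D3(BJ)/def2-SVP in the gas phase.

Let us go through the kinds of energy one at a time. Zero-point energy is the vibrational energy that a molecule keeps even in its lowest vibrational state. With that term included, we find a barrier of 18.4 kcal/mol in electronic energy with zero-point energy above the separated molecules at ωB97M-V/def2-TZVP//B3LYP-D3(BJ)/def2-SVP in the gas phase. Next comes enthalpy, with a barrier of 17.5 kcal/mol in enthalpy above the separated molecules at ωB97M-V/def2-TZVP//B3LYP-D3(BJ)/def2-SVP in the gas phase. For free energy, the calculation has a barrier of 32.2 kcal/mol in free energy (harmonic, 1 atm) above the separated molecules at ωB97M-V/def2-TZVP//B3LYP-D3(BJ)/def2-SVP in the gas phase. The treatment of the low modes is the next thing on our list, and there we write a barrier of 32.9 kcal/mol in free energy (low modes after Grimme, 1 atm) above the separated molecules at ωB97M-V/def2-TZVP//B3LYP-D3(BJ)/def2-SVP in the gas phase. Turning to the standard state, we find a barrier of 30.3 kcal/mol in free energy (harmonic, 1 M) above the separated molecules at ωB97M-V/def2-TZVP//B3LYP-D3(BJ)/def2-SVP in the gas phase. The low-mode treatment at that standard state stands at a barrier of 31.0 kcal/mol in free energy (low modes after Grimme, 1 M) above the separated molecules at ωB97M-V/def2-TZVP//B3LYP-D3(BJ)/def2-SVP in the gas phase.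

All of these count from the separated molecules. But the two partners also form a complex at the reactant end of the path, and that minimum is a starting point of its own. Counted from there, the saddle point has a barrier of 22.0 kcal/mol in electronic energy above the complex of the two partners at ωB97M-V/def2-TZVP//B3LYP-D3(BJ)/def2-SVP in the gas phase. The same zero, taken in free energy, carries a barrier of 26.3 kcal/mol in free energy (harmonic, 1 M) above the complex of the two partners at ωB97M-V/def2-TZVP//B3LYP-D3(BJ)/def2-SVP in the gas phase.

How far apart do the two zeros lie? Let us put that on the board as well. Counted from the complex of the two partners the barrier in electronic energy at B3LYP-D3(BJ)/def2-SVP in the gas phase is 8.3 kcal/mol higher than counted from the separated molecules. Keep basis-set superposition in mind: with a double-zeta basis, partners that sit close use each other's basis functions, so the complex and the saddle point both come out a few kcal/mol too low relative to the separated molecules.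

Where does the step lead? The step has a -38.3 kcal/mol reaction energy in electronic energy between the minima at the two ends of the path at ωB97M-V/def2-TZVP//B3LYP-D3(BJ)/def2-SVP in the gas phase. We also find a -33.1 kcal/mol reaction energy in electronic energy between the minima at the two ends of the path at B3LYP-D3(BJ)/def2-SVP in the gas phase.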